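`Fc1cccc(-c2cccc[n:5]2)c1.[CH2:2]1[O:1][O:8]1`

Notes on this step, starting from the drawing. N5 is the ring nitrogen of a pyridine, bonded to two ring carbons, and one of those carbons carries a phenyl ring with a fluorine at the meta position. The other partner is a three-membered ring of O1, O8 and the methylene carbon C2, so both oxygens sit on C2 and on each other.

The reaction as drawn: `Fc1cccc(-c2cccc[n:5]2)c1.[CH2:2]1[O:1][O:8]1>>Fc1cccc(-c2cccc[n+:5]2[O-:1])c1.[CH2:2]=[O:8]`

As drawn, from left to right, this step is an oxidation of a pyridine at nitrogen to its N-oxide by a dioxirane.

Reading the two sides: N5-O1 forms, O1-O8 breaks and O1-C2 breaks. O1 ends up on N5 alone, with a positive formal charge on N5 and a negative one on O1. O8 stays on C2, and O8-C2 rises to a double bond. The pyridine ring keeps its fluorophenyl group throughout.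

The saddle point and the minima on both sides were optimised at B3LYP-D3(BJ)/def2-SVP. Every other level here is a single point on those geometries. How high is the barrier at the geometry's own level? What does each of the other levels give for this same saddle point? And how far does each of them stand from the reference number?

The level is B3LYP-D3(BJ)/def2-SVP in the gas phase, the energies are given in electronic energy and a barrier is counted from the separated molecules, unless something else is named.

First the reference: the calculation has a barrier of 9.6 kcal/mol at B3LYP-D3(BJ)/def2-SVP in the gas phase, in electronic energy, above the separated molecules. Now the single points, one functional after another and one basis set after another. The first of them comes to a barrier of 14.0 kcal/mol at B3LYP/6-31G(d)//B3LYP-D3(BJ)/def2-SVP in the gas phase, in electronic energy, above the separated molecules. Next in line stands a barrier of 23.3 kcal/mol at M06-2X/6-31G(d)//B3LYP-D3(BJ)/def2-SVP in the gas phase, in electronic energy, above the separated molecules. Staying with that functional and taking another basis set, the step has a barrier of 24.0 kcal/mol at M06-2X/def2-TZVP//B3LYP-D3(BJ)/def2-SVP in the gas phase, in electronic energy, above the separated molecules. The remaining level in the set yields a barrier of 15.6 kcal/mol at ωB97X-D/6-311+G(d,p)//B3LYP-D3(BJ)/def2-SVP in the gas phase, in electronic energy, above the separated molecules.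

Now the two sides of the reaction against each other, with the levels in the same order. The reference here is a -31.9 kcal/mol reaction energy at B3LYP-D3(BJ)/def2-SVP in the gas phase, in electronic energy, between the separate, relaxed molecules of the two sides. The first single point brings a -26.7 kcal/mol reaction energy at B3LYP/6-31G(d)//B3LYP-D3(BJ)/def2-SVP in the gas phase, in electronic energy, between the separate, relaxed molecules of the two sides. Then comes a -22.6 kcal/mol reaction energy at M06-2X/6-31G(d)//B3LYP-D3(BJ)/def2-SVP in the gas phase, in electronic energy, between the separate, relaxed molecules of the two sides. The other basis set for that functional brings a -24.7 kcal/mol reaction energy at M06-2X/def2-TZVP//B3LYP-D3(BJ)/def2-SVP in the gas phase, in electronic energy, between the separate, relaxed molecules of the two sides. The series closes with a -29.6 kcal/mol reaction energy at ωB97X-D/6-311+G(d,p)//B3LYP-D3(BJ)/def2-SVP in the gas phase, in electronic energy, between the separate, relaxed molecules of the two sides.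

Back to the saddle point, for the distance of each single point from the reference barrier. For the first one, with B3LYP-D3(BJ)/def2-SVP as the reference, B3LYP/6-31G(d)//B3LYP-D3(BJ)/def2-SVP gives a barrier, counted from the separated molecules, that is 4.4 kcal/mol higher, in electronic energy in the gas phase. For the second, with B3LYP-D3(BJ)/def2-SVP as the reference, M06-2X/6-31G(d)//B3LYP-D3(BJ)/def2-SVP gives a barrier, counted from the separated molecules, that is 13.7 kcal/mol higher, in electronic energy in the gas phase. For the third, with B3LYP-D3(BJ)/def2-SVP as the reference, M06-2X/def2-TZVP//B3LYP-D3(BJ)/def2-SVP gives a barrier, counted from the separated molecules, that is 14.4 kcal/mol higher, in electronic energy in the gas phase. And for the fourth, with B3LYP-D3(BJ)/def2-SVP as the reference, ωB97X-D/6-311+G(d,p)//B3LYP-D3(BJ)/def2-SVP gives a barrier, counted from the separated molecules, that is 6.0 kcal/mol higher, in electronic energy in the gas phase. Outside that comparison, ωB97M-V/def2-TZVP, which benchmarks usually find more accurate, gives this step a barrier of 20.5 kcal/mol and a reaction energy of -25.2 kcal/mol on the same geometries.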